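Take the reaction as drawn, and begin with the groups you can read off it: `CC[C@:7]1(C)[C:2](=O)[CH:5]=[C:6]1C>>CC/[C:7](C)=[C:6](/C)[CH:5]=[C:2]=O`.

As drawn, from left to right, this step is an electrocyclic ring opening of a cyclobutenone to a vinylketene.

What do you see on the reactant? It has a ring of four carbon atoms, running C2, C5, C6, C7 and back to C2. C2 is the carbonyl carbon: it carries a doubly bonded oxygen, and its two other bonds go to its ring neighbours, C5 and C7. C5 carries one hydrogen and shares the ring's carbon-carbon double bond with C6. C6 carries a methyl group. C7 carries a methyl group and an ethyl group. Its two remaining bonds go to C2 and C6. All four groups on C7 differ, and the drawing marks it as a stereocentre.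

Now, how many bonds change? Compare the two sides and you count one bond that breaks and three that change their order, and no new bond joins two atoms that were unbonded. Which one breaks? C2-C7, the single bond between the carbonyl carbon and the carbon with the methyl and ethyl groups, breaks, and the ring opens. What happens to the other three ring bonds? C5-C6 drops to a single bond. C2-C5 rises to a double bond. C6-C7 rises to a double bond. Does any group move? None does: the hydrogen, the ethyl group and both methyl groups stay on the carbons that held them, and the oxygen stays on C2.

What is new in the product, `CC/[C:7](C)=[C:6](/C)[CH:5]=[C:2]=O`? It is an open chain, in which C2 now bears two double bonds, one to oxygen and one to C5, and C6 and C7 now share a carbon-carbon double bond.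

Counted from the reactant at its lowest located minimum; in this class one molecule passes through the saddle point; all at B3LYP-D3(BJ)/def2-SVP, geometries and harmonic frequencies too, as an ideal gas at 298.15 K and 1 atm.

A Gibbs free energy of activation adds to the electronic barrier the changes in zero-point energy, thermal enthalpy and, times minus the temperature, entropy.

A correction of -2.0 kcal/mol leads from 30.0 kcal/mol in electronic energy to 28.0 kcal/mol in free energy.

By itself the entropy term is -0.3 kcal/mol: on one molecule's way to the saddle point, translation and nearly all rotation stay as they were.

Over 606 counted reactions of the class: a median of -1.8 kcal/mol, -2.4 kcal/mol to -1.3 kcal/mol for four in five; here it lies inside that range.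

For a further reaction of the class: its electronic barrier less 1.8 kcal/mol, margin 0.6 kcal/mol: enough in at least four of five counted reactions.

What the median correction gives here, 28.2 kcal/mol, misses the computed 28.0 kcal/mol by 0.2 kcal/mol: inside the margin.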